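`C[C:1]#[N+:5][CH2-:6].C/[CH:4]=[CH:9]/CC#N>>C[C:1]1=[N:5][CH2:6][C@@H:4](C)[C@@H:9]1CC#N`

`C[C:1]#[N+:5][CH2-:6].C/[CH:4]=[CH:9]/OC(F)(F)F>>C[C:1]1=[N:5][CH2:6][C@H:4](C)[C@H:9]1OC(F)(F)F`

Each of the two reactions drawn here, read from left to right, is a 1,3-dipolar cycloaddition of a nitrile ylide to an alkene.

Same in both the cyanomethyl member and the trifluoromethoxy member: the nitrile ylide. It has a methyl group on C1, C1 is triply bonded to N5 as drawn, and N5 is joined to the methylene end C6. N5 carries the formal plus charge, C6 the formal minus charge. Each alkene has its double bond between C9 and C4, drawn trans, with a methyl group on C4.

Two bonds form in each reaction: C1-C9 and C6-C4. Nothing is drawn as breaking. C9-C4 drops to a single bond. The ylide's carbon-nitrogen triple bond is drawn as a double bond in the product.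

The one change is the group on C9. In the cyanomethyl member, a methylene carbon bonded to C9 carries a cyano group. In the trifluoromethoxy member, an oxygen bonded to C9 carries a trifluoromethyl group. Either way, the group stands directly on an atom that gains a bond.

Each product is a five-membered cyclic imine. Going round the ring: C1, N5, C6, C4, C9. Methyl groups stay on C1 and C4, the varied group stays on C9, and C4 and C9 are drawn as stereocentres.

For either member a barrier is the height above the separated molecules; the numbers compared are barriers at B3LYP-D3(BJ)/def2-SVP in the gas phase; each structure is optimised at B3LYP-D3(BJ)/def2-SVP, and the harmonic frequencies are computed on it at the same level; which barrier is the lower is said only for gaps over 1.0 kcal/mol; to get the zero-point-corrected energy, the harmonic vibrations' zero-point energy is added to the electronic energy.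

In electronic energy one finds a barrier of 3.0 kcal/mol for the cyanomethyl member and of 4.5 kcal/mol for the trifluoromethoxy member; the cyanomethyl member's is the lower by 1.5 kcal/mol.

The cyanomethyl member comes to a barrier of 4.1 kcal/mol in the zero-point-corrected energy, the trifluoromethoxy member to one of 5.6 kcal/mol; between the two lies a gap of 1.5 kcal/mol, the cyanomethyl member being the lower.

With the change of the kind of energy the cyanomethyl member's barrier moves by +1.1 kcal/mol and the trifluoromethoxy member's by +1.1 kcal/mol; the gap, the trifluoromethoxy member's barrier less the cyanomethyl member's, stays at +1.5 kcal/mol: unchanged to the tenth.

With 128 pairs of 130 reactions of this class counted, a barrier's move has a median size of 1.3 kcal/mol, a gap's move one of 0.2 kcal/mol, and eight of ten gaps move by no more than 0.4 kcal/mol; where the gap is called in electronic energy, in 94 pairs, the order holds in the zero-point-corrected energy in 93, turns in none and is too close to call in 1; this pair is among those counted.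

Turning to a further pair of the class, the gap in the zero-point-corrected energy is estimated as the gap in electronic energy, plus or minus 0.4 kcal/mol in eight cases of ten; a single barrier is another matter: its median move, 1.3 kcal/mol, is at least twice the gap's, 0.2 kcal/mol; these numbers are on the change of the kind of energy alone, not on how true the harmonic treatment is.

Here the gap moves by 0.0 kcal/mol, which is within the allowance of 0.4 kcal/mol; the order of the two holds, with the cyanomethyl member the lower in electronic energy as in the zero-point-corrected energy.

How often such an estimate holds was counted on some computed cases of the class; for further cases it may hold less often.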